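`COC(OC)[N+:7]([B-:1](Cl)(Cl)[CH2:2][CH:9]=[CH2:3])=[CH2:4]>>COC(OC)[N:7]([B:1](Cl)Cl)[CH2:4][CH2:3][CH:9]=[CH2:2]`

`CC(C)(C)[N+:7]([B-:1](Cl)(Cl)[CH2:2][CH:9]=[CH2:3])=[CH2:4]>>CC(C)(C)[N:7]([B:1](Cl)Cl)[CH2:4][CH2:3][CH:9]=[CH2:2]`

Each of the two reactions drawn here, read from left to right, is a transfer of the allyl group from boron to the imine carbon within the adduct of an allylborane with an imine, over a ring of six, giving an aminoborane.

Same in both: boron B1 carries two chlorine atoms and an allyl chain, attached through its methylene carbon C2, with C9 in the middle and the alkene end C3 at the tip. B1 is also bonded to the imine nitrogen N7, and N7 is double-bonded to the methylene carbon C4. Formal charges as drawn: plus on N7, minus on B1. C3-C4 forms and C2-B1 breaks. Going around the ring, its six atoms are B1, C2, C9, C3, C4 and N7. In the drawing, C3-C9 drops to a single bond, C9-C2 rises to a double bond, and N7-C4 drops to a single bond. Boron and nitrogen stay joined.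

The one change is the group on N7. The dimethoxymethyl member has a carbon there bearing one hydrogen and two methoxy groups; the tert-butyl member has a carbon bearing three methyl groups. N7 is bonded to C4, an end of the new bond, and to B1, the atom that loses C2, so the group stands next to both.

Each product is a neutral aminoborane. Its nitrogen carries the varied group, the boron with its two chlorines, and a four-carbon chain running C4, C3, C9, C2, with the alkene now at the C2 end.

At 1.0 kcal/mol or less a gap counts as too close to call; the energies at both levels rest on the geometries optimised at B3LYP-D3(BJ)/def2-SVP; the kind of energy and the medium stay the same throughout: electronic energy, in the gas phase; for either member a barrier is the height above the reactant at its lowest located minimum. The members are compared by their boat transition states, and the chair ones are left out.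

At B3LYP/def2-SVP the barrier is 13.0 kcal/mol for the dimethoxymethyl member and 18.4 kcal/mol for the tert-butyl member; between the two lies a gap of 5.4 kcal/mol, the dimethoxymethyl member being the lower.

For the dimethoxymethyl member the barrier at B3LYP-D3(BJ)/def2-SVP is 12.1 kcal/mol, for the tert-butyl member it is 16.1 kcal/mol; the dimethoxymethyl member's is the lower by 4.0 kcal/mol.

Going from B3LYP/def2-SVP to B3LYP-D3(BJ)/def2-SVP, the barrier of the dimethoxymethyl member moves by -0.9 kcal/mol, that of the tert-butyl member by -2.3 kcal/mol; the gap between the two, counted as the tert-butyl member's barrier less the dimethoxymethyl member's, changes from +5.4 kcal/mol to +4.0 kcal/mol, by 1.4 kcal/mol.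

Over 101 counted pairs, made of 97 reactions of this class, barriers move by 1.5 kcal/mol in the median, gaps by 0.3 kcal/mol, each taken without its sign; in eight of ten pairs the gap moves by 1.1 kcal/mol at most; where the gap is called at B3LYP/def2-SVP, in 73 pairs, the order holds at B3LYP-D3(BJ)/def2-SVP in 64, turns in none and is too close to call in 9; the count takes in this pair too.

Should a further pair of this class come up, the gap at B3LYP-D3(BJ)/def2-SVP is usually found within 1.1 kcal/mol of the gap at B3LYP/def2-SVP; against a gap's 0.3 kcal/mol, a barrier's own median move is 1.5 kcal/mol: twice as much or more; how true either level is lies outside these numbers.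

With 1.4 kcal/mol, the move of this pair's gap lies beyond the allowance of 1.1 kcal/mol; the order of the two holds, with the dimethoxymethyl member the lower at B3LYP/def2-SVP as at B3LYP-D3(BJ)/def2-SVP.

How often such an estimate holds was counted on some computed cases of the class; for further cases it may hold less often.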